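`O=[C:5]=[CH:2]F.C[Si](C)(C)CC[CH:3]=[O:7]>>C[Si](C)(C)CC[C@@H:3]1[C@H:2](F)[C:5](=O)[O:7]1`

`O=[C:5]=[CH:2]Br.C[Si](C)(C)CC[CH:3]=[O:7]>>C[Si](C)(C)CC[C@H:3]1[C@@H:2](Br)[C:5](=O)[O:7]1`

Each of the two reactions drawn here, read from left to right, is a [2+2] cycloaddition of a ketene with a carbonyl compound to a beta-lactone.

Apart from the products' opposite handedness, which is arbitrary because each reaction gives both enantiomers, the single change between the two drawings is the group on C2: a fluorine atom in the fluoro member, a bromine atom in the bromo member. C2 is itself a reacting atom, so this group stands directly on a carbon that takes on a new bond. In each ketene, C2 also carries one hydrogen and is double-bonded to C5, and C5 carries a carbonyl oxygen. The partner in both members is one aldehyde. Its carbonyl carbon C3 is double-bonded to O7 and starts a chain of two methylene groups, and a trimethylsilyl group caps the other end of that chain. Two new bonds are drawn: C2-C3 forms between the halogen-bearing carbon and the aldehyde carbon, and C5-O7 forms between the ketene's carbonyl carbon and the aldehyde oxygen. No bond breaks: C2-C5 drops to a single bond and C3-O7 drops to a single bond. Each product has a four-membered ring of three carbons and one oxygen. That ring runs through C2, C3, O7 and C5 in turn. C5 keeps its carbonyl oxygen outside the ring, C2 keeps the halogen, and C3 keeps the silyl-capped chain.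

At 1.0 kcal/mol or less a gap counts as too close to call; the energies in both media rest on the geometries optimised in the gas phase; for either member a barrier is the height above the separated molecules; the kind of energy and the level stay the same throughout: electronic energy, at B3LYP-D3(BJ)/def2-SVP.

In the gas phase the barrier is 8.5 kcal/mol for the fluoro member and 13.3 kcal/mol for the bromo member; the gap is 4.8 kcal/mol, and the lower barrier is the fluoro member's.

In a conductor-like polarizable continuum model of toluene, the fluoro member has a barrier of 8.6 kcal/mol and the bromo member one of 13.5 kcal/mol: the two lie 4.9 kcal/mol apart, and the fluoro member has the lower barrier.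

Between the gas phase and the conductor-like model of toluene the two barriers move by +0.1 kcal/mol (the fluoro member) and +0.2 kcal/mol (the bromo member); the gap between the two, counted as the bromo member's barrier less the fluoro member's, changes from +4.8 kcal/mol to +4.9 kcal/mol, by 0.1 kcal/mol.

With 458 pairs of 356 reactions of this class counted, the same change of medium moves a barrier by 0.5 kcal/mol in the median and a pair's gap by 0.3 kcal/mol, sizes without sign; eight of ten gaps move by 0.7 kcal/mol or less; the order that is called in the gas phase, in 335 pairs, stands in the conductor-like model of toluene in 318, is turned round in none and is too close to call in 17; this pair is among those counted.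

For a further pair of this class, the gap in the conductor-like model of toluene is estimated as the gap in the gas phase, plus or minus 0.7 kcal/mol in eight cases of ten; against a gap's 0.3 kcal/mol, a barrier's own median move is 0.5 kcal/mol: more, but not twice as much; the 0.7 kcal/mol comes from the spread of the gaps' moves and says nothing of the error of the continuum model.

The gap of this pair moves by 0.1 kcal/mol, which lies within the 0.7 kcal/mol that covers eight cases of ten; the fluoro member has the lower barrier in the gas phase and in the conductor-like model of toluene alike: the order holds.

How often such an estimate holds was counted on some computed cases of the class; for further cases it may hold less often.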